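I start from the drawing: `c1ccc([N+:8](=[CH2:5])[O-:3])cc1.COB(OC)[C:6]#[CH:1]>>COB(OC)[C:6]1=[CH:1][CH2:5][N:8](c2ccccc2)[O:3]1`. On the left sits `[CH2:5]=[N+:8]([O-:3])c1ccccc1`, with a phenyl group and O3 on N8, and the methylene end C5 double-bonded to N8. Its partner `[CH:1]#[C:6]B(OC)OC` carries the dimethoxyboryl group on C6 of the triple bond, and C1 bears a hydrogen. The second member swaps that partner for `[CH:1]#[C:6]OCC`, with the ethoxy group on C6. Nothing else differs. Two bonds form: C5-C1 and O3-C6. The ring of the product has five atoms. The varied group therefore sits directly on an atom that gains a bond.

Here is what a forecaster expected from the structures. From the ethoxy group, the forecaster expected a polarised alkyne with negative charge on C1 and positive charge on C6. The forecaster reasoned that C5 would have to attack that negative C1 and that the phenyl-bearing partner would be a weak electrophile. It judged the two partners poorly matched. For the boryl member, the forecaster pictured a lone pair of O3 donating into the empty boron orbital on its way to C6. It expected that contact to pull the partners together. It also expected the boryl group to lower the empty orbital of the alkyne. The forecaster concluded that the dimethoxyboryl member should have the lower barrier. It guessed a size for the gap too.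

One convention comes first: the level is ωB97M-V/def2-TZVP//B3LYP-D3(BJ)/def2-SVP in the gas phase, the energies are given in electronic energy and a barrier is counted from the separated molecules, unless something else is named. Now the ranking: the blind forecast that the dimethoxyboryl member would have the lower barrier holds: the barrier in electronic energy above the separated molecules at ωB97M-V/def2-TZVP//B3LYP-D3(BJ)/def2-SVP in the gas phase for the dimethoxyboryl member, 5.1 kcal/mol, is lower than that for the ethoxy member, 8.0 kcal/mol. The blind forecast of 6.0 kcal/mol for the gap by which the dimethoxyboryl member would lie below the other, both barriers taken in electronic energy above the separated molecules at ωB97M-V/def2-TZVP//B3LYP-D3(BJ)/def2-SVP in the gas phase, came out 3.1 kcal/mol too large. With the group swapped on C6, the barrier in electronic energy above the separated molecules at ωB97M-V/def2-TZVP//B3LYP-D3(BJ)/def2-SVP in the gas phase of the ethoxy member lies 2.9 kcal/mol above that of the dimethoxyboryl member.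

I look at the transition states next. The bond orders are of Wiberg's kind, in the IAO basis and the charges are IAO charges, at B3LYP-D3(BJ)/def2-SVP. The group stands on C6. O3-C6 is the bond to ask about now. The two members are about the same in the share of its change in bond order that O3-C6 has made and the charge on C5, all at the transition state. C5-C1 is the other new bond, so I take it next. The share of its change in bond order that C5-C1 has made at the transition state of the dimethoxyboryl member, 41%, is larger than that at the transition state of the ethoxy member, 32%. At the transition state of the dimethoxyboryl member, C5-C1 is further along than O3-C6. How far along the path do these saddle points sit? The transition state is early in both members.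

Where does the step end? The reaction energy in electronic energy between the separate, relaxed molecules of the two sides at ωB97M-V/def2-TZVP//B3LYP-D3(BJ)/def2-SVP in the gas phase for the ethoxy member, -64.3 kcal/mol, is lower than that for the dimethoxyboryl member, -48.8 kcal/mol.

Now the charges, atom by atom. I begin on the carbon that bears the group: the charge on C6 at the transition state of the dimethoxyboryl member, -0.11 e, is more negative than that at the transition state of the ethoxy member, 0.20 e. Its new partner comes next: the charge on O3 at the transition state of the ethoxy member, -0.52 e, is more negative than that at the transition state of the dimethoxyboryl member, -0.43 e. I finish on the terminal carbon: the charge on C1 at the transition state of the dimethoxyboryl member, -0.21 e, is more positive than that at the transition state of the ethoxy member, -0.33 e.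

Does the charge on C1 at the transition state go with the barrier?

In this pair the lower barrier in electronic energy above the separated molecules at ωB97M-V/def2-TZVP//B3LYP-D3(BJ)/def2-SVP in the gas phase goes with the less negative charge on C1 at the transition state.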